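`FC(F)(F)[C:2](=[NH:3])[O:1][CH2:7]/[CH:5]=[CH:4]/c1ccoc1`

Let us start at the board with what sits on the reacting atoms. C2 carries the trifluoromethyl group and is bonded to O1 and to N3, which bears one hydrogen. O1 is joined to the methylene carbon C7, C7 is bonded to C5, and C5 is double-bonded to C4, which carries the furyl ring. Here is the step as drawn: `FC(F)(F)[C:2](=[NH:3])[O:1][CH2:7]/[CH:5]=[CH:4]/c1ccoc1>>FC(F)(F)[C:2]([NH:3][C@@H:4](c1ccoc1)[CH:5]=[CH2:7])=[O:1]`. As drawn, from left to right, this step is a [3,3]-sigmatropic rearrangement of an allylic imidate to an amide (the Overman type). Reading the drawing, N3-C4 forms and O1-C7 breaks. C2-O1 rises to a double bond and N3-C2 drops to a single bond, while C7-C5 rises to a double bond and C5-C4 drops to a single bond. At the saddle point, the ring of six atoms in which these bonds form and break lies roughly as in the chair form of cyclohexane.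

What should such a step cost? The forecaster reasoned that the shift would be demanding because the carbon-oxygen bond would be mostly broken before the new carbon-nitrogen bond was well formed. It pictured a loose and somewhat dipolar transition state. One would expect the trifluoromethyl group on C2 to polarize the forming carbonyl and to lower the barrier. The furyl group on C4 should stabilize the positive character building at C4 and should lower the barrier as well. For the overall energy, the forecaster expected a driving force from trading a carbon-nitrogen double bond and a carbon-oxygen single bond for a carbon-oxygen double bond and a carbon-nitrogen single bond. The amide should be well stabilized, and the trifluoromethyl group should help. The forecaster argued that losing the conjugation between alkene and furan ring would work against this. An internal alkene giving way to a terminal one should oppose it too. On balance the step should be downhill.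

Now we turn to energies, and here the level is ωB97M-V/def2-TZVP//B3LYP-D3(BJ)/def2-SVP in the gas phase, energies are told in electronic energy and a barrier is measured from the reactant at its lowest located minimum, save where something else is named. For the climb to the chair, the calculation has a barrier that comes to 36.9 kcal/mol above the reactant at its lowest located minimum, in electronic energy at ωB97M-V/def2-TZVP//B3LYP-D3(BJ)/def2-SVP in the gas phase. The blind forecast of 28.0 kcal/mol for the barrier in electronic energy above the reactant at its lowest located minimum at ωB97M-V/def2-TZVP//B3LYP-D3(BJ)/def2-SVP in the gas phase came out 8.9 kcal/mol too low.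

Where else can the count start? The same saddle point also carries a barrier that comes to 27.8 kcal/mol above the minimum at the reactant end of the path, in electronic energy at ωB97M-V/def2-TZVP//B3LYP-D3(BJ)/def2-SVP in the gas phase.

Then we keep the structures and vary the level. On the geometries optimised at B3LYP-D3(BJ)/def2-SVP, the saddle point's and those of the minima on both sides, the barrier in electronic energy above the reactant at its lowest located minimum in the gas phase comes to 31.7 kcal/mol at B3LYP-D3(BJ)/def2-SVP, 38.5 kcal/mol at M06-2X/6-311+G(d,p), 36.7 kcal/mol at PBE0-D3(BJ)/def2-SVP, 35.6 kcal/mol at ωB97X-D/6-311+G(d,p) and 36.9 kcal/mol at ωB97M-V/def2-TZVP. Now we take the shifts one at a time. Going round the board, set against B3LYP-D3(BJ)/def2-SVP, M06-2X/6-311+G(d,p)//B3LYP-D3(BJ)/def2-SVP raises the barrier, counted from the reactant at its lowest located minimum, by 6.8 kcal/mol; both barriers are in electronic energy in the gas phase. Next along, set against B3LYP-D3(BJ)/def2-SVP, PBE0-D3(BJ)/def2-SVP//B3LYP-D3(BJ)/def2-SVP raises the barrier, counted from the reactant at its lowest located minimum, by 5.0 kcal/mol; both barriers are in electronic energy in the gas phase. And finally, set against B3LYP-D3(BJ)/def2-SVP, ωB97X-D/6-311+G(d,p)//B3LYP-D3(BJ)/def2-SVP raises the barrier, counted from the reactant at its lowest located minimum, by 3.9 kcal/mol; both barriers are in electronic energy in the gas phase.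

Where does the step lead? The path ends with a -22.1 kcal/mol reaction energy between the minima at the two ends of the path, in electronic energy at ωB97M-V/def2-TZVP//B3LYP-D3(BJ)/def2-SVP in the gas phase. The calculation adds a -21.8 kcal/mol reaction energy between the minima at the two ends of the path, in electronic energy at B3LYP-D3(BJ)/def2-SVP in the gas phase. We also write down a -13.1 kcal/mol reaction energy between the reactant and the product, each at its lowest located minimum, in electronic energy at ωB97M-V/def2-TZVP//B3LYP-D3(BJ)/def2-SVP in the gas phase. The blind forecast of -15.0 kcal/mol for the reaction energy in electronic energy between the reactant and the product, each at its lowest located minimum at ωB97M-V/def2-TZVP//B3LYP-D3(BJ)/def2-SVP in the gas phase came out 1.9 kcal/mol too low, which counts as a hit.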